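Which groups sit on the reacting atoms can be read off the drawn step, `O=[C:5]([N:2]=[N+:6]=[N-:3])[C:1]1(c2cccc(Cl)c2)CC1>>[N:3]#[N:6].O=[C:5]=[N:2][C:1]1(c2cccc(Cl)c2)CC1`. As drawn, from left to right, this step is a Curtius rearrangement.

What does C1 carry? C1 is a ring carbon of a cyclopropane, and it bears no hydrogen. Its four bonds go to the two methylene groups of that ring, to a phenyl ring with chlorine in the meta position, and to the carbonyl carbon C5. The cyclopropane has three ring carbons.

What stands on C5? C5 bears the carbonyl oxygen, which carries no label, and N2, the inner nitrogen of an azide chain. The reactant is therefore an acyl azide.

How is the chain built? It runs from N2 through N6 to N3. N6 has the formal positive charge and N3 the formal negative charge. N2-N6 and N6-N3 are both drawn as double bonds.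

Which bonds break? Two do. C1-C5 breaks, which takes the substituted ring carbon off the carbonyl carbon. N2-N6 breaks, which cuts the chain between its inner and central nitrogens.

Which bond forms? One does: C1-N2 forms, joining the ring carbon to the inner nitrogen.

Which bonds change order? C5-N2, drawn single, rises to a double bond. N6-N3, drawn double, is triple on the product side.

What comes out? N3 and N6 leave as dinitrogen, a neutral molecule of its own. The other product is an isocyanate: N2 now bears C1 and a double bond to C5, and C5 bears two double bonds, one to N2 and one to oxygen.

The geometries come from B3LYP-D3(BJ)/def2-SVP; the barriers, electronic energies in the gas phase, count from the reactant at its lowest located minimum. From M06-2X/def2-TZVP to ωB97M-V/def2-TZVP this step's barrier goes from 34.4 kcal/mol to 30.6 kcal/mol: by -3.8 kcal/mol. In its class, 203 steps computed alike, the same change comes to -3.8 kcal/mol in the median and to between -4.3 kcal/mol and -3.4 kcal/mol in eight of ten: this step lies inside that span. What to allow for on a next step of this class computed alike: 0.5 kcal/mol around the barrier at M06-2X/def2-TZVP with the class's median added, as in eight of ten or more of these steps. For this step too the sum came within the allowance: 30.6 kcal/mol, 0.0 kcal/mol from its barrier at ωB97M-V/def2-TZVP.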